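The forecaster could see the drawn structures, the bonds that change, the level and the medium, but it could see no energy, no length and no bond order of the calculation. The drawn reaction is `C[C@@H:1]1[CH:5]=[C:8](C(F)(F)F)[CH2:3][O:2][C:4]1=O>>C/[CH:1]=[CH:5]\[C:8](C(F)(F)F)=[CH2:3].O=[C:4]=[O:2]`.

The step drawn here, read from left to right, is a retro-hetero-Diels-Alder loss of carbon dioxide from a 3,6-dihydro-2-pyranone to a diene.

What does the drawing itself settle? The ring of the reactant has six members. Going round it one meets C1, C5, C8, C3, O2 and C4. C1 bears a methyl group, C8 bears the trifluoromethyl group, and C4 is the carbonyl carbon of the ester group, bonded to the ring oxygen O2. Two bonds break: C1-C4 and C3-O2. C1-C5 rises to a double bond, C8-C3 rises to a double bond, C5-C8 drops to a single bond, and O2-C4 rises to a double bond in the departing carbon dioxide. The four carbons C1, C5, C8 and C3 remain as the chain of the diene, with the methyl group on one end and a methylene end at C3.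

How high should the barrier be? The forecaster reasoned that loss of carbon dioxide from such a ring would need considerable heating. The forecaster judged the height of the barrier from that.

What should the transition state look like? The forecaster reasoned that the loss of a small and very stable molecule and the gain in entropy would make the step strongly downhill. The forecaster concluded that this would place the transition state in the centre of the path.

How long should the breaking bonds be? Both were expected to stretch beyond their normal lengths. The forecaster argued that oxygen could carry negative charge while the carbonyl accepted it, so C3-O2 should stretch the more in relative terms. The forecaster thought that the methyl group on C1 would help the cleavage of C1-C4, but it expected that bond to stay the less stretched in relative terms.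

Now the calculation, and the height of the climb. Energies are given in free energy (harmonic, 1 M) at ωB97M-V/def2-TZVP//B3LYP-D3(BJ)/def2-SVP in the gas phase, unless something else is named, and a barrier is counted from the reactant at its lowest located minimum. The calculation gives a barrier in free energy (harmonic, 1 M) above the reactant at its lowest located minimum at ωB97M-V/def2-TZVP//B3LYP-D3(BJ)/def2-SVP in the gas phase that comes to 49.4 kcal/mol. The blind forecast of 34.0 kcal/mol for the barrier in free energy (harmonic, 1 M) above the reactant at its lowest located minimum at ωB97M-V/def2-TZVP//B3LYP-D3(BJ)/def2-SVP in the gas phase was 15.4 kcal/mol too low.

Where does the change end in energy? The computed answer is a reaction energy in free energy (harmonic, 1 M) between the separate, relaxed molecules of the two sides at ωB97M-V/def2-TZVP//B3LYP-D3(BJ)/def2-SVP in the gas phase that comes to -10.5 kcal/mol.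

How does the path get there? The path runs in one stage.

How far do the breaking bonds stretch? The carbon-carbon bond goes from a C1-C4 distance of 1.53 Å at the reactant end of the path to a C1-C4 distance of 1.84 Å at the transition state. The forecast of 2.20 Å for C1-C4 was 0.36 Å too long.

The carbon-oxygen bond goes from a C3-O2 distance of 1.43 Å at the reactant end of the path to a C3-O2 distance of 2.10 Å at the transition state. The forecast of 2.10 Å for C3-O2 was exactly right, which counts as a hit.

The last question needs a scale for bonds. Bond orders are Wiberg bond orders in the IAO basis and charges are IAO charges, at B3LYP-D3(BJ)/def2-SVP. How far have the bonds come? The breaking pair shows C1-C4 with a bond order of 0.54 at the transition state and C3-O2 with a bond order of 0.32. On the side of the new double bonds stand C1-C5 with a bond order of 1.31, C8-C3 with a bond order of 1.44 and O2-C4 with a bond order of 1.53. The old double bond appears as C5-C8 with a bond order of 1.39. C1-C4 stands at 42% of its change in bond order, and C3-O2 stands at 66% of its change in bond order. At the transition state, C1-C4 is less advanced than C3-O2. On average the two breaking bonds stand at 54% of their change in bond order at the transition state, with a synchronicity of 0.78 at the transition state. The blind forecast that the transition state would be central holds: this is a central transition state.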